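Look at what sits on the reacting atoms in `CC[C:5](=[CH2:4])[CH:3]=[O:9].C1[CH:8]=[CH:2]1>>CC[C:5]1=[CH:3][O:9][C@H:2]2C[C@H:8]2[CH2:4]1`. As drawn, from left to right, this step is a hetero-Diels-Alder reaction of a heterodiene with an alkene. What does the left side offer you? There is `[CH2:4]=[C:5]([CH:3]=[O:9])CC`, an aldehyde: C3 carries one hydrogen and a double bond to O9, and its neighbour C5 carries an ethyl group and a double bond to the methylene end C4. Beside it stands `[CH:2]1=[CH:8]C1`, cyclopropene: C8 and C2 each carry one hydrogen, share a double bond, and are both bonded to the ring's methylene carbon. And the right side? It is one molecule, `CC[C:5]1=[CH:3][O:9][C@H:2]2C[C@H:8]2[CH2:4]1`, with a six-membered ring running C5, C3, O9, C2, C8, C4, fused to a three-membered ring at C8 and C2. Which bonds are new? C4-C8 forms and O9-C2 forms. What becomes of the double bonds? C3-O9 drops to a single bond, C4-C5 drops to a single bond, C8-C2 drops to a single bond, and C5-C3 rises to a double bond. A reaction energy is the difference between the separate, relaxed molecules of the two sides; one set of geometries, optimised at B3LYP-D3(BJ)/def2-SVP, serves both levels; all energies are electronic energies in the gas phase. For this step the calculation gives a reaction energy of -54.7 kcal/mol at B3LYP-D3(BJ)/def2-SVP and of -47.8 kcal/mol at B3LYP-D3(BJ)/def2-TZVP, a shift of +6.9 kcal/mol. Within the class, over 174 counted steps, shifts run from +6.6 kcal/mol to +7.9 kcal/mol in eight cases of ten, with a median of +7.1 kcal/mol; among those counted, this step lies inside that span. As to a further step of the class, the class's rule gives its reaction energy at B3LYP-D3(BJ)/def2-TZVP as the one at B3LYP-D3(BJ)/def2-SVP plus 7.1 kcal/mol; the margin is 0.8 kcal/mol, that span's farthest reach from its median; the margin tells how well the one level can stand in for the other in this class, not how accurate either is. This step by the rule: -54.7 kcal/mol plus 7.1 kcal/mol comes to -47.6 kcal/mol, against -47.8 kcal/mol at B3LYP-D3(BJ)/def2-TZVP; the difference, 0.2 kcal/mol, is inside the margin.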